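`CC[C:2]([CH:3]=[CH2:9])=[CH2:4].COC(=O)C[CH:7]=[O:5]`

C9-C7 and C4-O5 are the two new bonds that have to be made in `CC[C:2]([CH:3]=[CH2:9])=[CH2:4].COC(=O)C[CH:7]=[O:5]>>CC[C:2]1=[CH:3][CH2:9][C@@H:7](CC(=O)OC)[O:5][CH2:4]1`. C9-C3, C2-C4 and C7-O5 each drop to a single bond, while C3-C2 rises to a double bond. C4 and C9 are the methylene ends of the diene `[CH2:9]=[CH:3][C:2](=[CH2:4])CC`, and C7 and O5 are the aldehyde carbon and oxygen of `COC(=O)C[CH:7]=[O:5]`. The six-membered ring of the product `CC[C:2]1=[CH:3][CH2:9][C@@H:7](CC(=O)OC)[O:5][CH2:4]1` runs through C2, C3, C9, C7, O5 and C4, with the ethyl group on C2 and the side chain bearing the ester group on C7. As drawn, from left to right, this step is a hetero-Diels-Alder reaction of a diene with a heterodienophile.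

The saddle point and the minima on both sides were optimised at B3LYP-D3(BJ)/def2-SVP, and each other level named below is a single point on those geometries. The optimised saddle point is an exo transition state, in which the reacting atoms form a ring of six atoms. How high is this saddle point, and by how much does that number differ from one level to the next? What reaction energy does each level give?

For the answers, energies are given in electronic energy at B3LYP-D3(BJ)/def2-SVP in the gas phase and a barrier is counted from the separated molecules, unless something else is named. The reference number for this saddle point is a barrier of 16.6 kcal/mol in electronic energy above the separated molecules at B3LYP-D3(BJ)/def2-SVP in the gas phase. Taking the functionals in turn, the single points begin with a barrier of 15.2 kcal/mol in electronic energy above the separated molecules at PBE0-D3(BJ)/def2-SVP//B3LYP-D3(BJ)/def2-SVP in the gas phase. Next come two single points that share a functional and differ in basis set. The first of them gives a barrier of 19.8 kcal/mol in electronic energy above the separated molecules at M06-2X/6-31G(d)//B3LYP-D3(BJ)/def2-SVP in the gas phase. The second gives a barrier of 24.8 kcal/mol in electronic energy above the separated molecules at M06-2X/def2-TZVP//B3LYP-D3(BJ)/def2-SVP in the gas phase. A further functional is treated in the same way, again with two basis sets. One of these single points gives a barrier of 20.7 kcal/mol in electronic energy above the separated molecules at ωB97X-D/def2-SVP//B3LYP-D3(BJ)/def2-SVP in the gas phase. The other gives a barrier of 24.3 kcal/mol in electronic energy above the separated molecules at ωB97X-D/6-311+G(d,p)//B3LYP-D3(BJ)/def2-SVP in the gas phase.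

Now the two ends of the step, in the same sequence of levels. The reference value is a reaction energy of -29.6 kcal/mol in electronic energy between the separate, relaxed molecules of the two sides at B3LYP-D3(BJ)/def2-SVP in the gas phase. The first single point gives a reaction energy of -37.9 kcal/mol in electronic energy between the separate, relaxed molecules of the two sides at PBE0-D3(BJ)/def2-SVP//B3LYP-D3(BJ)/def2-SVP in the gas phase. The next pair gives a reaction energy of -35.4 kcal/mol in electronic energy between the separate, relaxed molecules of the two sides at M06-2X/6-31G(d)//B3LYP-D3(BJ)/def2-SVP in the gas phase and a reaction energy of -29.1 kcal/mol in electronic energy between the separate, relaxed molecules of the two sides at M06-2X/def2-TZVP//B3LYP-D3(BJ)/def2-SVP in the gas phase. The final pair gives a reaction energy of -35.0 kcal/mol in electronic energy between the separate, relaxed molecules of the two sides at ωB97X-D/def2-SVP//B3LYP-D3(BJ)/def2-SVP in the gas phase and a reaction energy of -28.6 kcal/mol in electronic energy between the separate, relaxed molecules of the two sides at ωB97X-D/6-311+G(d,p)//B3LYP-D3(BJ)/def2-SVP in the gas phase.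

What remains is the size of each shift in the barrier, set against the level at which the geometries were found. With B3LYP-D3(BJ)/def2-SVP as the reference, PBE0-D3(BJ)/def2-SVP//B3LYP-D3(BJ)/def2-SVP gives a barrier, counted from the separated molecules, that is 1.4 kcal/mol lower, in electronic energy in the gas phase. Within the pair that shares a functional, with B3LYP-D3(BJ)/def2-SVP as the reference, M06-2X/6-31G(d)//B3LYP-D3(BJ)/def2-SVP gives a barrier, counted from the separated molecules, that is 3.2 kcal/mol higher, in electronic energy in the gas phase, and with B3LYP-D3(BJ)/def2-SVP as the reference, M06-2X/def2-TZVP//B3LYP-D3(BJ)/def2-SVP gives a barrier, counted from the separated molecules, that is 8.2 kcal/mol higher, in electronic energy in the gas phase. For the final pair, with B3LYP-D3(BJ)/def2-SVP as the reference, ωB97X-D/def2-SVP//B3LYP-D3(BJ)/def2-SVP gives a barrier, counted from the separated molecules, that is 4.1 kcal/mol higher, in electronic energy in the gas phase, and with B3LYP-D3(BJ)/def2-SVP as the reference, ωB97X-D/6-311+G(d,p)//B3LYP-D3(BJ)/def2-SVP gives a barrier, counted from the separated molecules, that is 7.7 kcal/mol higher, in electronic energy in the gas phase.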